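We start with the drawing on the board: `CC[C:6]1=[C:7](C)[CH2:9][S@:4](=O)[O:3][CH2:8]1>>CC[C:6]([C:7](C)=[CH2:9])=[CH2:8].O=[S:4]=[O:3]`. C6 carries an ethyl group and C7 carries a methyl group, and these two carbons share the ring double bond. The ring as drawn holds six atoms: C6, C7, C9, S4, O3 and C8. C8 and C9 are the two ring methylene carbons, with C8 bonded to O3 and C9 bonded to S4. S4 also carries a doubly bonded oxygen outside the ring.

As drawn, from left to right, this step is a retro-hetero-Diels-Alder loss of sulfur dioxide from a sultine to a diene.

Comparing the two sides, we see that two bonds break, C9-S4 and C8-O3. C9-C7 rises to a double bond, and so does C6-C8. C7-C6 drops to a single bond, and O3-S4 rises to a double bond.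

What could one say from the structures alone? The forecaster reasoned that C9-S4 was long and weak to begin with, and it expected that bond to be stretched the most at the transition state. The forecaster reasoned that S4 would gain a second double bond to oxygen on the way to sulfur dioxide. It reasoned that C8-O3 was shorter and stronger, and it expected that bond to lag while double-bond character grew between S4 and O3. The forecaster concluded that C9-S4 would be further along than C8-O3 by fractional loss of bond order. The forecaster guessed a length for each of these two bonds. The forecaster expected the ethyl and methyl groups to stabilise the developing diene and to lower the barrier somewhat. The forecaster reasoned that sultines of this kind gave up sulfur dioxide under mild heating, and it guessed a barrier height from that.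

Now we turn to the calculation. The ring starts out with C9-S4 at 1.88 Å at the reactant end of the path and C8-O3 at 1.45 Å. The saddle point has a single imaginary frequency of 351i cm-1, and the optimised structure there has lengths of 2.21 Å for C9-S4 and 2.02 Å for C8-O3 at the transition state. C8-O3 has lengthened more than C9-S4, so the guess that C9-S4 would be stretched the most did not hold. For the carbon-sulfur distance, the forecast of 2.45 Å for C9-S4 came out 0.24 Å too long. The forecast of 2.05 Å for C8-O3 came out 0.03 Å too long, which counts as a hit.

What does the motion across the saddle point look like? Of the stretching of the two breaking bonds in the imaginary mode, C8-O3 makes up 76%.

Before we ask how far each bond has come, we fix our terms: by bond order is meant the Wiberg bond order in the IAO basis, by charge the IAO charge, at B3LYP-D3(BJ)/def2-SVP. C9-S4 stands at 48% of its change in bond order at the transition state, and C8-O3 stands at 60% of its change in bond order. The bond order of C9-S4 at the transition state, 0.45, is larger than that of C8-O3, 0.37. The blind forecast that C9-S4 would be further along than C8-O3 at the transition state is one that the numbers lean against: they put C8-O3 ahead, though not by enough on every measure for a firm call.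

In the carbon skeleton, the saddle point shows C9-C7 with a bond order of 1.33 at the transition state, C6-C8 with a bond order of 1.43 and C7-C6 with a bond order of 1.37.

Let us look at the charge on O3, the atom losing its bond to C8. The ring starts with a charge of -0.57 e on O3 at the reactant end of the path, and the saddle point has a charge of -0.70 e on O3 at the transition state.

We can now place the saddle point on the path. The two breaking bonds have made 54% of their change in bond order on average, and the transition state is central. The path has a single stage.

How high is the climb? We settle the convention first: unless something else is named, an energy here is an electronic energy with zero-point energy at ωB97M-V/def2-TZVP on geometries from B3LYP-D3(BJ)/def2-SVP in the gas phase and a barrier is counted from the minimum at the reactant end of the path. Keeping the structures of the saddle point and of the minima on both sides as B3LYP-D3(BJ)/def2-SVP gave them, the barrier in electronic energy with zero-point energy above the minimum at the reactant end of the path in the gas phase is 15.4 kcal/mol at B3LYP-D3(BJ)/def2-SVP, 14.4 kcal/mol at B3LYP-D3(BJ)/6-31G(d), 23.2 kcal/mol at M06-2X/6-31G(d), 20.9 kcal/mol at PBE0-D3(BJ)/def2-SVP and 19.8 kcal/mol at ωB97M-V/def2-TZVP. On the height, the blind forecast of 24.0 kcal/mol for the barrier in electronic energy with zero-point energy above the minimum at the reactant end of the path at ωB97M-V/def2-TZVP//B3LYP-D3(BJ)/def2-SVP in the gas phase came out 4.2 kcal/mol too high.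

Where does the step end? The two products stand at a reaction energy of 2.4 kcal/mol in electronic energy with zero-point energy between the minima at the two ends of the path at ωB97M-V/def2-TZVP//B3LYP-D3(BJ)/def2-SVP in the gas phase.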